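Start with what you can read off the drawing, `FC(F)(F)[C:6]#[N+:4][S-:2].C1C[C:1](=[O:9])CCO1>>FC(F)(F)[C:6]1=[N:4][S:2][O:9][C:1]12CCOCC2`: a trifluoromethyl group sits on the nitrile carbon C6, and two ring methylene groups sit on the carbonyl carbon C1.

The step drawn here, read from left to right, is a 1,3-dipolar cycloaddition of a nitrile sulfide to a carbonyl group. This way round is one of two ways in which these two partners could add; calculation alone does not settle which way such partners take in an experiment.

What are the two partners? On one side you have the chain of C6, N4 and S2, with a triple bond C6-N4, a formal plus charge on N4 and a formal minus charge on the terminal sulfur S2. On the other you have a six-membered ring ketone, with O9 on C1 and two methylene groups on each side between C1 and the ring oxygen. Which bonds must form? Two: C6-C1 joins the nitrile carbon to the carbonyl carbon, and S2-O9 joins the sulfur to the carbonyl oxygen. And the multiple bonds? C1-O9 drops to a single bond, and C6-N4, drawn triple in the reactant, is drawn double in the product. What is new in the product? A five-membered ring of C6, N4, S2, O9 and C1, with no formal charges, and C1 is now a spiro centre shared with the six-membered ring.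

The geometries come from B3LYP-D3(BJ)/def2-SVP; the barriers, electronic energies in the gas phase, count from the separated molecules. Between M06-2X/def2-TZVP and ωB97M-V/def2-TZVP this step's barrier moves by -2.1 kcal/mol: from 18.2 kcal/mol to 16.1 kcal/mol. The median move among 52 steps of its class computed alike is -1.9 kcal/mol; the middle eight tenths reach from -2.4 kcal/mol to -1.4 kcal/mol: this step lies inside that span. The ωB97M-V/def2-TZVP barrier of a next step computed alike is estimated from its M06-2X/def2-TZVP barrier by adding the class's median, and 0.5 kcal/mol is the allowance: of the steps counted, eight of ten or more bear that out. Before anything is added, this step's two barriers stand 2.1 kcal/mol apart; after the median is added the sum, 16.3 kcal/mol, stands 0.2 kcal/mol away, within the allowance. This step is not among the 52 steps counted.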